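I take the bonds of `FC(F)[C:9]#[N+:5][S-:1].CCN(C)[C:4]#[N:2]>>CCN(C)[c:4]1[s:1][n:5][c:9](C(F)F)[n:2]1` one at a time. C9-N2 forms. S1-C4 forms. No bond is drawn as breaking: C9-N5 and N2-C4 are triple bonds in the reactants, and the same atom pairs stay linked in the drawn ring. C9 carries the difluoromethyl group. C4 carries the nitrogen with its ethyl and methyl groups. I count five atoms in the product ring. As drawn, from left to right, this step is a 1,3-dipolar cycloaddition of a nitrile sulfide to a nitrile.

There is one saddle point to reach. How high is it? Which kind of energy do I quote? Where do I start counting? I fix one convention now, then change one thing at a time. What follows is electronic energy at ωB97M-V/def2-TZVP on geometries from B3LYP-D3(BJ)/def2-SVP in the gas phase wherever nothing else is named, with each barrier counted from the separated molecules. The saddle point stands at a 3.1 kcal/mol barrier in electronic energy above the separated molecules at ωB97M-V/def2-TZVP//B3LYP-D3(BJ)/def2-SVP in the gas phase.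

Now I change the kind of energy. Zero-point energy goes in next. That gives a 4.1 kcal/mol barrier in electronic energy with zero-point energy above the separated molecules at ωB97M-V/def2-TZVP//B3LYP-D3(BJ)/def2-SVP in the gas phase. Enthalpy is my next stop. There I write a 3.7 kcal/mol barrier in enthalpy above the separated molecules at ωB97M-V/def2-TZVP//B3LYP-D3(BJ)/def2-SVP in the gas phase. The free energy of activation is the difference in Gibbs free energy between the transition state and its starting point, the quantity that enters the rate. The harmonic treatment brings me to a 16.7 kcal/mol barrier in free energy (harmonic, 1 atm) above the separated molecules at ωB97M-V/def2-TZVP//B3LYP-D3(BJ)/def2-SVP in the gas phase. Going from electronic energy to free energy (harmonic, 1 atm) at B3LYP-D3(BJ)/def2-SVP in the gas phase raises the barrier, counted from the separated molecules, by 13.6 kcal/mol. Now the low modes. Handled after Grimme, they give a 17.5 kcal/mol barrier in free energy (low modes after Grimme, 1 atm) above the separated molecules at ωB97M-V/def2-TZVP//B3LYP-D3(BJ)/def2-SVP in the gas phase. The standard state is the last change of this kind. The harmonic count becomes a 14.8 kcal/mol barrier in free energy (harmonic, 1 M) above the separated molecules at ωB97M-V/def2-TZVP//B3LYP-D3(BJ)/def2-SVP in the gas phase. The count with low modes after Grimme becomes a 15.6 kcal/mol barrier in free energy (low modes after Grimme, 1 M) above the separated molecules at ωB97M-V/def2-TZVP//B3LYP-D3(BJ)/def2-SVP in the gas phase.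

Now the other question: where does the count begin? Up to here every barrier has started from the separated molecules. The complex of the two partners is a second starting point. From that complex the saddle point stands at a 14.1 kcal/mol barrier in electronic energy above the complex of the two partners at ωB97M-V/def2-TZVP//B3LYP-D3(BJ)/def2-SVP in the gas phase. The harmonic free energy from that complex comes to an 18.3 kcal/mol barrier in free energy (harmonic, 1 atm) above the complex of the two partners at ωB97M-V/def2-TZVP//B3LYP-D3(BJ)/def2-SVP in the gas phase. With low modes after Grimme I get a 16.4 kcal/mol barrier in free energy (low modes after Grimme, 1 atm) above the complex of the two partners at ωB97M-V/def2-TZVP//B3LYP-D3(BJ)/def2-SVP in the gas phase. How far apart do the two zeros lie? Counted from the complex of the two partners the barrier in electronic energy at B3LYP-D3(BJ)/def2-SVP in the gas phase is 13.1 kcal/mol higher than counted from the separated molecules. Keep basis-set superposition in mind: with a double-zeta basis, partners that sit close use each other's basis functions, so the complex and the saddle point both come out a few kcal/mol too low relative to the separated molecules.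

Where does the step lead? The path ends with a -54.1 kcal/mol reaction energy in electronic energy between the minima at the two ends of the path at B3LYP-D3(BJ)/def2-SVP in the gas phase. The step ends with a -62.1 kcal/mol reaction energy in electronic energy between the minima at the two ends of the path at ωB97M-V/def2-TZVP//B3LYP-D3(BJ)/def2-SVP in the gas phase.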